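Notes for later, two reactions: `N#CC/[CH:6]=[CH:3]\[CH2:5][O:4][CH:9]=[CH2:1]>>N#CC[C@@H:6]([CH2:1][CH:9]=[O:4])[CH:3]=[CH2:5]` and `c1coc(/[CH:6]=[CH:3]\[CH2:5][O:4][CH:9]=[CH2:1])n1>>c1coc([C@@H:6]([CH2:1][CH:9]=[O:4])[CH:3]=[CH2:5])n1`.

The two reactions shown share their class: either one, taken from left to right as drawn, is a Claisen-type [3,3]-sigmatropic rearrangement of an allyl vinyl or allyl aryl ether, sulfide or amine.

Same in both, the cyanomethyl member and the oxazol-2-yl member alike: the left-hand side is one open-chain ether with its atoms in the row C1, C9, O4, C5, C3, C6. C1 is a methylene end double-bonded to C9, C9 sits on O4, O4 on the methylene carbon C5, and C5 on C3, which is double-bonded to C6. The right-hand side is one aldehyde, with C9 as its carbonyl carbon and O4 as its oxygen. There C6 carries C1, C1 carries C9, and C6 also carries a vinyl group made of C3 and its methylene end C5. New on the right: C1-C6 forms. Gone on the right: O4-C5 breaks. C9-O4 rises to a double bond and C5-C3 rises to a double bond, while C1-C9 drops to a single bond and C3-C6 drops to a single bond. The one changed group stands on C6. In the cyanomethyl member it is a methylene bearing a cyano group; in the oxazol-2-yl member it is a five-membered ring, joined through its carbon between oxygen and nitrogen. On each side of both reactions that group sits directly on C6, an atom whose bonds change: an alkene carbon on the left, and on the right the carbon holding the new bond to C1.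

Both reaction energies are defined alike: the difference between the reactant and the product, each at its lowest located minimum, with the left-hand side subtracted; the same structures, those optimised at B3LYP-D3(BJ)/def2-SVP, are used at both levels; neither the kind of energy nor the medium changes: each number is an electronic reaction energy in the gas phase; lower means further towards the negative; at 1.0 kcal/mol or less apart, two reaction energies are too close to call.

The cyanomethyl member has a reaction energy of -17.1 kcal/mol at M06-2X/def2-TZVP, the oxazol-2-yl member one of -10.3 kcal/mol; the difference comes to 6.8 kcal/mol, and the lower value belongs to the cyanomethyl member.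

At ωB97M-V/def2-TZVP, -19.7 kcal/mol is computed as the reaction energy of the cyanomethyl member, -13.5 kcal/mol as that of the oxazol-2-yl member: a difference of 6.2 kcal/mol, and the cyanomethyl member lies lower.

The oxazol-2-yl member's reaction energy less the cyanomethyl member's equals the energy of an exchange on paper, in which the oxazol-2-yl member's reaction runs forwards and the cyanomethyl member's backwards.

As the level changes, the cyanomethyl member's reaction energy shifts by -2.6 kcal/mol, the oxazol-2-yl member's by -3.2 kcal/mol; the difference between the two changes by 0.6 kcal/mol, from +6.8 kcal/mol to +6.2 kcal/mol.

The count for this class covers 1,459 pairs built from 1,490 reactions: the median sizes are 2.6 kcal/mol for the shift of a reaction energy and 0.3 kcal/mol for the change of a difference; in eight pairs out of ten the change stays at 0.5 kcal/mol or less; a lower member can be named at M06-2X/def2-TZVP in 1,037 pairs: at ωB97M-V/def2-TZVP the same member is lower in 982, the other in none, and the call is too close in 55; that count includes this pair.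

On a further pair from this class, the difference at M06-2X/def2-TZVP serves as the estimate at ωB97M-V/def2-TZVP, to within 0.5 kcal/mol eight times out of ten; the ranking is kept in 982 of 1,037 ranked pairs; one reaction energy alone shifts by 2.6 kcal/mol in the median, at least double the 0.3 kcal/mol of a difference; the counts compare one setting with the other and give no verdict on either level.

This pair's own difference changes by 0.6 kcal/mol between the two settings, outside the rule's 0.5 kcal/mol; at M06-2X/def2-TZVP as at ωB97M-V/def2-TZVP, the lower reaction energy belongs to the cyanomethyl member.

How often such an estimate holds was counted on some computed cases of the class; for further cases it may hold less often.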